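Take the ring in which the bonds change, and take it from the structures alone: `C[C:7](C)=[N+:9]=[N-:6].CN(C)C(=O)C[C:4]#[CH:2]>>CN(C)C(=O)C[C:4]1=[CH:2][C:7](C)(C)[N:9]=[N:6]1`. Five atoms make up that ring: C7, N9, N6, C4 and C2. On the left, C7 carries two methyl groups and is doubly bonded to N9, which bears a positive formal charge. N9 is joined in turn to the terminal N6, which bears a negative one. In the second molecule, C2 is the end of the triple bond and still holds its hydrogen, while C4 carries the methylene group that leads to the dimethylamide group. The step drawn here, read from left to right, is a 1,3-dipolar cycloaddition of a diazo compound to an alkyne. Two bonds form, C7-C2 and N6-C4, while C7-N9 drops to a single bond and C2-C4 to a double bond.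

What has to be known before anyone quotes a barrier for this step? How high does the saddle point stand? From which starting point is that height counted? What becomes of the number when the geometries stay and the method changes?

A height needs a convention. The level is ωB97M-V/def2-TZVP//B3LYP-D3(BJ)/def2-SVP in the gas phase, the energies are given in electronic energy and a barrier is counted from the separated molecules, unless something else is named. The calculation gives the step an 11.7 kcal/mol barrier above the separated molecules, in electronic energy at ωB97M-V/def2-TZVP//B3LYP-D3(BJ)/def2-SVP in the gas phase.

Where else can the count start? The two partners also form a complex, a minimum at the reactant end of the path and a starting point of its own. From that minimum, the step has a 16.1 kcal/mol barrier above the complex of the two partners, in electronic energy at ωB97M-V/def2-TZVP//B3LYP-D3(BJ)/def2-SVP in the gas phase. How far apart do the two zeros lie at the level of the geometries? Counted from the complex of the two partners the barrier in electronic energy at B3LYP-D3(BJ)/def2-SVP in the gas phase is 6.1 kcal/mol higher than counted from the separated molecules. The depth of the complex is no sharp number here: in a double-zeta basis close partners borrow each other's basis functions, and that lowers both the complex and the transition state by a few kcal/mol against the separated molecules.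

Now hold the structures still and ask the second question of any quoted barrier: which method produced it? What does each method make of the same saddle point? With the saddle point and the minima on both sides kept as optimised at B3LYP-D3(BJ)/def2-SVP, the barrier in electronic energy above the separated molecules in the gas phase comes to 8.9 kcal/mol at B3LYP-D3(BJ)/def2-SVP, 7.8 kcal/mol at B3LYP-D3(BJ)/6-31G(d), 13.6 kcal/mol at M06-2X/def2-TZVP, 11.8 kcal/mol at ωB97X-D/def2-SVP and 11.7 kcal/mol at ωB97M-V/def2-TZVP. How large is each move away from the level of the geometries? In electronic energy in the gas phase, the change from B3LYP-D3(BJ)/def2-SVP to B3LYP-D3(BJ)/6-31G(d)//B3LYP-D3(BJ)/def2-SVP lowers the barrier, counted from the separated molecules, by 1.1 kcal/mol. Next, in electronic energy in the gas phase, the change from B3LYP-D3(BJ)/def2-SVP to M06-2X/def2-TZVP//B3LYP-D3(BJ)/def2-SVP raises the barrier, counted from the separated molecules, by 4.7 kcal/mol. Then, in electronic energy in the gas phase, the change from B3LYP-D3(BJ)/def2-SVP to ωB97X-D/def2-SVP//B3LYP-D3(BJ)/def2-SVP raises the barrier, counted from the separated molecules, by 2.9 kcal/mol.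

One question remains: where does the step lead? The path ends at `CN(C)C(=O)CC1=CC(C)(C)N=N1`, whose ring holds five atoms, with the two nitrogens doubly bonded to each other. The step shows a reaction energy that comes to -52.7 kcal/mol between the minima at the two ends of the path, in electronic energy at B3LYP-D3(BJ)/def2-SVP in the gas phase. It also shows a reaction energy that comes to -57.2 kcal/mol between the minima at the two ends of the path, in electronic energy at ωB97M-V/def2-TZVP//B3LYP-D3(BJ)/def2-SVP in the gas phase.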